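Start with the groups on the reacting atoms in `CC(=O)[C:1]#[N+:4][S-:3].C/[N:8]=[CH:7]/CC(F)F>>CC(=O)[C:1]1=[N:4][S:3][C@@H:7](CC(F)F)[N:8]1C`. An acetyl group sits on C1, which is triply bonded to N4, and N4 in turn is bonded to S3, the end of the chain. As drawn, N4 carries a formal plus charge and S3 a formal minus charge. In the other molecule a double bond joins C7 and N8: N8 bears a methyl group, and C7 bears one hydrogen and a methylene group leading on to a carbon with two fluorines. Partner A is `CC(=O)[C:1]#[N+:4][S-:3]`, which bears C1, S3 and N4, and partner B is `C/[N:8]=[CH:7]/CC(F)F`, which bears C7 and N8. The step drawn here, read from left to right, is a 1,3-dipolar cycloaddition of a nitrile sulfide to an imine.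

The product is a five-membered ring, `CC(=O)[C:1]1=[N:4][S:3][C@@H:7](CC(F)F)[N:8]1C`. Two bonds form, C1-N8 and S3-C7. N8-C7 drops to a single bond, and C1-N4, drawn triple on the left, is drawn double on the right.

How close do the reacting ends stand at the saddle point? The optimised structure shows lengths of 2.03 Å for C1-N8 and 2.87 Å for S3-C7 at the transition state. How far has each bond come by then? Here, by bond order is meant the Wiberg bond order in the IAO basis, by charge the IAO charge, at B3LYP-D3(BJ)/def2-SVP. C1-N8 has made 30% of its change in bond order at the transition state, and S3-C7 has made 19% of its change in bond order. Of the two bonds already present, the calculation has C1-N4 with a bond order of 2.11 and N8-C7 with a bond order of 1.71. Where does that place the saddle point between the two ends of the path? On average the two forming bonds stand at 24% of their change in bond order, and the transition state is early.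

Which partner hands electrons to the other? Partner B has given up 0.09 e of charge at the transition state, and partner A has taken up 0.09 e of charge at the transition state. The frontier orbitals can be set beside those charges: the gap from the HOMO of partner A to the LUMO of partner B at B3LYP-D3(BJ)/def2-SVP, 6.2 eV, is larger than the gap from the HOMO of partner B to the LUMO of partner A at B3LYP-D3(BJ)/def2-SVP, 4.4 eV.

Now to the energies: what follows is free energy (low modes after Grimme, 1 M) at ωB97M-V/def2-TZVP on geometries from B3LYP-D3(BJ)/def2-SVP in the gas phase wherever nothing else is named, with each barrier counted from the separated molecules. What does it cost to bend each partner into shape? The electronic distortion energy of partner B at B3LYP-D3(BJ)/def2-SVP in the gas phase, 1.9 kcal/mol, is smaller than that of partner A, 13.7 kcal/mol. Against that cost stands an electronic interaction energy of -17.9 kcal/mol between the two distorted partners at the transition state at B3LYP-D3(BJ)/def2-SVP in the gas phase.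

How high is the climb for the whole step? The calculation gives a 14.8 kcal/mol barrier in free energy (low modes after Grimme, 1 M) above the separated molecules at ωB97M-V/def2-TZVP//B3LYP-D3(BJ)/def2-SVP in the gas phase. And where does the step end? The ring closes with a -34.9 kcal/mol reaction energy in free energy (low modes after Grimme, 1 M) between the separate, relaxed molecules of the two sides at ωB97M-V/def2-TZVP//B3LYP-D3(BJ)/def2-SVP in the gas phase.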